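`C[C:8]#[N+:5][N-:1]/[C:6](C)=[N:4]/C1CCCC1`

One bond has to be made, C8-N4, and none has to be broken outright, while the other changes lie in the bonds of the chain between those two atoms: `C[C:8]#[N+:5][N-:1]/[C:6](C)=[N:4]/C1CCCC1>>C[c:8]1[n:5][n:1][c:6](C)[n:4]1C1CCCC1`. As drawn, from left to right, this step is a ring closure of an N-imidoyl nitrile imine to a 4H-1,2,4-triazole.

The reactant is an open chain of five atoms running from C8 to N4. C8 carries a methyl group and is drawn with a triple bond to N5. N5 carries the formal plus charge and has a single bond to N1, which carries the formal minus charge and has no substituent. N1 has a single bond to C6, which carries the other methyl group and has a double bond to N4. N4 carries the cyclopentyl group. In the same step that C8-N4 forms, C8-N5 drops from a triple to a double bond, N1-C6 rises to a double bond, and C6-N4 drops to a single bond. The product has a new five-membered ring of C8, N5, N1, C6 and N4, the formal charges are gone, and N4 now bears three carbons: C8, C6 and the cyclopentyl carbon.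

Both barriers count from the reactant at its lowest located minimum, at B3LYP-D3(BJ)/def2-SVP in the gas phase, with geometries and harmonic frequencies of that level; in this class one molecule passes through the saddle point. A barrier with zero-point energy is the electronic barrier plus the change in the energy that vibrations retain at absolute zero. A correction of -0.4 kcal/mol leads from this step's barrier of 4.9 kcal/mol in electronic energy to 4.5 kcal/mol with zero-point energy. In the 33 steps counted for this class the median correction is -0.5 kcal/mol, four in five from -0.7 kcal/mol to -0.4 kcal/mol; this step's correction lies at the upper end of that range. With only the electronic barrier of a further step in hand: take off 0.5 kcal/mol, keep 0.2 kcal/mol as margin; at least four of five counted steps lay inside. The rule's answer for this step is 4.4 kcal/mol, the calculated barrier 4.5 kcal/mol; they part by 0.1 kcal/mol: inside the margin.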